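The bonds that change in `CC(C)C/[C:1](C)=[S+:8]/[O-:3].FC(F)(F)[C:2]#[CH:9]>>CC(C)C[C@:1]1(C)[S:8][O:3][C:2](C(F)(F)F)=[CH:9]1` are C1-C9, O3-C2, C1-S8 and C9-C2. Two of them are new: C1-C9 and O3-C2 form in the same step. Neither of the other two breaks outright: C1-S8 drops to a single bond, and C9-C2, a triple bond in the alkyne, drops to a double bond. S8-O3 is drawn as a single bond on both sides of the arrow.

The sulfur partner offers a chain of three atoms, C1, S8 and O3. C1 carries a methyl group and an isobutyl group and is double-bonded to S8. S8 bears a formal positive charge, and O3 bears a formal negative one. The alkyne offers two carbons: C2, which carries the trifluoromethyl group, and C9, which carries a hydrogen. The two ends of the chain, C1 and O3, therefore meet the two ends of the triple bond. As drawn, C1 pairs with C9 and O3 pairs with C2, so the oxygen ends up on the carbon with the trifluoromethyl group.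

The product is a ring of five atoms, in the order C1, S8, O3, C2, C9, with its one double bond between C2 and C9. Both formal charges are gone from the drawing, and S8 has single bonds to C1 and O3. C1 now has four single bonds, to the methyl group, the isobutyl group, S8 and C9, and it is a stereocentre drawn with one configuration. At the saddle point the reacting atoms form a ring of five atoms.

Energies are electronic, at B3LYP-D3(BJ)/def2-SVP; the barrier is counted from the complex of the two partners; each number in a solvent rests on single points at the gas-phase geometries and is set against the gas phase; 0.5 kcal/mol or less counts as about the same. In the calculation, this step has a barrier of 17.9 kcal/mol in the gas phase. With the conductor-like model, acetonitrile raises the barrier by 1.2 kcal/mol; toluene raises it by 0.6 kcal/mol. As drawn, C9 keeps its hydrogen in the product. With SMD, acetonitrile raises the barrier by 0.6 kcal/mol; toluene raises it by 0.3 kcal/mol: the second counts as about the same as in the gas phase. The trifluoromethyl group stays on C2 in the drawn product. For acetonitrile SMD leaves the barrier 0.6 kcal/mol below the conductor-like model's, the larger of the two gaps between the models. Charges are IAO charges. The labelled atoms are C1, S8 and O3 of the sulfur partner and C2 and C9 of the alkyne: C1-C9 and O3-C2 form, C1-S8 drops to a single bond, and C9-C2 drops to a double bond. Signs aside, the labelled atoms bear 0.38 e less charge at the transition state than at the reactant end of the path. Take 100 steps computed alike whose labelled atoms bear over 0.10 e less charge, signs aside, at the transition state: acetonitrile in the conductor-like model lowers the barrier in 31 of them, leaves it about the same in 37 and raises it in 32; this step is among the 32 with the higher barrier; in SMD acetonitrile raises this step's barrier. Oxidised sulfur needs a larger basis than def2-SVP. B3LYP-D3(BJ)/def2-SVP puts this step's gas-phase barrier too low: on the same geometries ωB97M-V/def2-TZVP gives 24.9 kcal/mol.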